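`CC(C)/[CH:4]=[S+:6]/[O-:7].CCO[C:3](C)=[CH2:2]`

Five atoms make up the ring in which the bonds change: C4, S6 and O7 of the sulfine, and C3 and C2 of the alkene. The reaction as drawn is `CC(C)/[CH:4]=[S+:6]/[O-:7].CCO[C:3](C)=[CH2:2]>>CCO[C@:3]1(C)[C@H:4](C(C)C)[S:6][O:7][CH2:2]1`. As drawn, from left to right, this step is a 1,3-dipolar cycloaddition of a sulfine (a thiocarbonyl oxide) to an alkene. In the sulfine `CC(C)/[CH:4]=[S+:6]/[O-:7]`, C4 carries one hydrogen and an isopropyl group and is joined by a double bond to S6; S6 bears a formal positive charge, and O7, attached to S6 by a single bond, bears a formal negative charge. In the alkene `[CH2:2]=[C:3](C)OCC`, C3 carries a methyl group and an ethoxy group and is joined by a double bond to C2, a methylene end. The drawn product `CCO[C@@:3]1(C)[CH2:2][O:7][S:6][C@H:4]1C(C)C` is an uncharged ring of five atoms. Reading the ring from C4 gives S6, O7, C2, C3 and back to C4. C4 keeps its hydrogen and its isopropyl group, C3 keeps its methyl and ethoxy groups, and C2 is now a ring methylene between O7 and C3. Two bonds form, C4-C3 and O7-C2. C4-S6 drops to a single bond. C3-C2 drops to a single bond. The chain C4, S6, O7 is bonded at both its ends to the alkene carbons: C4 to C3, and O7 to C2. The path followed here runs through the exo transition state, with the methyl group on C3 as the reference group.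

The level is B3LYP-D3(BJ)/def2-SVP in the gas phase and the energies are given in electronic energy, unless something else is named; a barrier is counted from the complex of the two partners. The bond orders are of Wiberg's kind, in the IAO basis. The path has a single stage. The two bonds to watch are C4-C3 and O7-C2: 25% into the stretch of the path in which the bonds change, the electronic energy at B3LYP-D3(BJ)/def2-SVP in the gas phase stands at 18.8 kcal/mol above the complex of the two partners; C4-C3 is 2.46 Å long (bond order 0.15), O7-C2 is 2.29 Å long (0.15). Where does the transition state lie? The transition state lies at 47% of the stretch of the path in which the bonds change. Judged by how far the bond changes have come, the transition state is early. How high is the barrier to closing this ring? The calculation finds a barrier in electronic energy above the complex of the two partners at B3LYP-D3(BJ)/def2-SVP in the gas phase that comes to 23.9 kcal/mol. Beside it stands a barrier in electronic energy above the complex of the two partners at ωB97M-V/def2-TZVP//B3LYP-D3(BJ)/def2-SVP in the gas phase that comes to 33.5 kcal/mol. The atoms to look at again are C4, C3, O7 and C2: 76% into the stretch of the path in which the bonds change, the electronic energy at B3LYP-D3(BJ)/def2-SVP in the gas phase stands at 9.4 kcal/mol above the complex of the two partners; C4-C3 is 1.94 Å long (bond order 0.73), O7-C2 is 1.76 Å long (0.78). At 76% of that stretch the path is not yet at its end: the energy there lies 35.4 kcal/mol above the minimum at the product end of the path. The step has a -26.0 kcal/mol reaction energy in electronic energy between the minima at the two ends of the path at B3LYP-D3(BJ)/def2-SVP in the gas phase. Oxidised sulfur needs a larger basis than def2-SVP. On the same geometries the more reliable ωB97M-V/def2-TZVP gives this step a reaction energy of -19.2 kcal/mol.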